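`C[Se@@:7](=[O:2])[CH2:3]/[CH:8]=[CH:1]/c1cccc(Cl)c1>>C[Se:7][O:2][C@H:1](c1cccc(Cl)c1)[CH:8]=[CH2:3]`

`C[Se@@:7](=[O:2])[CH2:3]/[CH:8]=[CH:1]/c1ccccc1Cl>>C[Se:7][O:2][C@H:1](c1ccccc1Cl)[CH:8]=[CH2:3]`

Each of the two reactions drawn here, read from left to right, is a [2,3]-sigmatropic rearrangement of an allylic sulfoxide or selenoxide (the Mislow-Evans type).

What stays the same in the 3-chlorophenyl member and the 2-chlorophenyl member, drawn in that order, is the whole reacting core. Se7 carries a methyl group, the oxide oxygen O2 and the allylic carbon C3; C3 is joined to C8, and C8 is double-bonded to C1, which carries the aryl ring. The bond changes are also shared: C1-O2 forms and C3-Se7 breaks. C8-C3 rises to a double bond, C1-C8 drops to a single bond, and Se7-O2 drops to a single bond. Se7, O2, C1, C8 and C3 are the reacting atoms, a ring of five atoms at the transition state.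

The one group that changes is the chlorophenyl ring on C1. C1 gains a bond, so the changed group sits directly on a reacting atom. In the 3-chlorophenyl member the chlorine stands two ring positions from the carbon bonded to C1; in the 2-chlorophenyl member it stands on the ring carbon right next to that carbon.

In each product O2 bridges Se7 and C1. Se7 keeps its methyl group, and C1 holds a hydrogen, the chlorophenyl ring and the vinyl group made of C8 and C3. The stereocentre as drawn sits on Se7 in the reactant and on C1 in the product.

All barriers here are electronic energies from one level, B3LYP-D3(BJ)/def2-SVP; gaps of 1.0 kcal/mol or less are left uncalled; the energies in both media rest on the geometries optimised in the gas phase; the zero of both barriers is the reactant at its lowest located minimum.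

In the gas phase the calculation gives 9.5 kcal/mol for the 3-chlorophenyl member and 8.1 kcal/mol for the 2-chlorophenyl member: the 2-chlorophenyl member has the lower one, by 1.4 kcal/mol.

The barriers in a conductor-like polarizable continuum model of toluene are 10.9 kcal/mol for the 3-chlorophenyl member and 9.7 kcal/mol for the 2-chlorophenyl member, a gap of 1.2 kcal/mol with the 2-chlorophenyl member as the lower.

The change from the gas phase to the conductor-like model of toluene moves the 3-chlorophenyl member's barrier by +1.4 kcal/mol and the 2-chlorophenyl member's by +1.6 kcal/mol; with its sign, as the 2-chlorophenyl member's barrier less the 3-chlorophenyl member's, the gap reads -1.4 kcal/mol and then -1.2 kcal/mol: a move of 0.2 kcal/mol.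

Among 156 counted pairs that 125 reactions of the class form, by size, the median move is 1.5 kcal/mol for a barrier and 0.2 kcal/mol for a gap, and eight gaps of ten move by 0.6 kcal/mol or less; of the 86 pairs whose gap is called in the gas phase, the order is kept in the conductor-like model of toluene by 77, turned round by none and too close to call for 9; this pair is among those counted.

Turning to a further pair of the class, the gap in the conductor-like model of toluene is usually found within 0.6 kcal/mol of the gap in the gas phase; a barrier by itself moves by 1.5 kcal/mol in the median, at least twice as far as a gap (0.2 kcal/mol); these numbers are on the change of medium alone, not on how true the continuum model is.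

This pair's own move of the gap, 0.2 kcal/mol, lies within the 0.6 kcal/mol of eight in ten; and the order stands: the lower barrier is the 2-chlorophenyl member's in the gas phase and in the conductor-like model of toluene.

How often such an estimate holds was counted on some computed cases of the class; for further cases it may hold less often.

On the same geometries the more reliable ωB97M-V/def2-TZVP gives gas-phase barriers of 17.9 kcal/mol for the 3-chlorophenyl member and 17.2 kcal/mol for the 2-chlorophenyl member.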